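`[Au+:4]<-1(<-[P:3](C(C)C)(C(C)C)C(C)C)<-[C:1](c2c([NH2:5])cc(C(=O)Nc3cc(ccc3O)-c3ccccc3)cc2)#[C:2]1C`

The amide link, the phenol ring with its phenyl group, and the methyl on C2 stay the same on both sides of the step. The step to be judged is this: `[Au+:4]<-1(<-[P:3](C(C)C)(C(C)C)C(C)C)<-[C:1](c2c([NH2:5])cc(C(=O)Nc3cc(ccc3O)-c3ccccc3)cc2)#[C:2]1C>>[Au:4]([C:1]1=[C:2]([NH2+:5]c2c1ccc(C(=O)Nc1c(O)ccc(c1)-c1ccccc1)c2)C)<-[P:3](C(C)C)(C(C)C)C(C)C`. The neural network potential OrbMol v2 produced the coordinates and energies. An arrow shows a ligand atom that lends electrons to the metal, and arrows from neighbouring carbons stand together for one side-on hold. The step is the closure of a five-membered ring by a neighbouring heteroatom on a gold-bound alkyne. In the starting complex Au4 carries triisopropylphosphine, and the alkyne C1-C2 sits beside it on the metal, with an aryl ring on C1 and the amino nitrogen N5 on the neighbouring ring carbon of that aryl ring. As the drawing has it, C2-N5 forms while Au4-C2 breaks. The whole is a cation with one charge, computed without a counterion.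

The forecaster had the structures, the type of step, the method and a remark on the start, and no number. The forecaster judged that the phosphine, a strong donor, gave the metal a firm linear hold and let it slip toward a single bond to C1, while lying too far from the forming bond for its bulk to count, though its donation left the alkyne somewhat less electrophilic. It read the side-on hold as already unsymmetrical, with C1 gripping the metal tighter and the methyl stabilising positive charge on C2, which made C2 the electrophilic end despite a little crowding. N5 it took for a weak nucleophile, its lone pair partly shared with the ring and the amide only mildly withdrawing. It placed the real cost in geometry, for an endo closure forced the alkyne to bend and the nitrogen to pyramidalise inside a rigid frame, and this pointed to a moderate barrier. For the end of the step it weighed a full charge on a tetrahedral ammonium nitrogen, with no base to relieve it and the pyrrole-type aromaticity not yet realised, against a sigma bond to nitrogen and a strong vinyl-gold bond replacing a pi bond and a side-on hold, and it settled on modest exothermicity. At the transition state it pictured the metal sliding onto C1 while N5 had come well in from its starting distance.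

OrbMol v2 aims to copy ωB97M-V/def2-TZVPD, and a small network trained at this level on similar steps corrected the electronic energies. Zero-point energy is left out of the electronic energies. Counting starts at the starting form, in gas-phase electronic energy, where nothing else is named. This step carries a 16.5 kcal/mol barrier in electronic energy. The barrier belongs to one initial conformer. The guess for the barrier in electronic energy, 15.0 kcal/mol, lay 1.5 kcal/mol too low. The step ends 3.7 kcal/mol below its start in electronic energy. The final form faces 20.2 kcal/mol in electronic energy for the reverse step. For end minus start in electronic energy the forecast came to -4.0 kcal/mol, 0.3 kcal/mol too low. The thermal terms were taken from the uncorrected potential. The profile also gives 16.5 kcal/mol as the free energy of activation at 298 K and one atmosphere (Grimme's treatment of low modes). In free energy at 298 K, end minus start is 0.2 kcal/mol.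

The geometry completes the answer. At the top of the barrier C2-N5 is 2.32 Å, in the final form 1.52 Å. On C2-N5 in the transition structure the forecaster named 2.00 Å, which is 0.32 Å too short. Au4-C2 goes from 2.32 Å through 2.73 Å at the top of the barrier to 3.06 Å. On Au4-C2 in the transition structure the forecaster said 2.75 Å, which is 0.02 Å too long. Au4-C1 is 2.30 Å in the starting form, 2.11 Å at the top of the barrier and 2.07 Å in the final form. C1-C2 is 1.22 Å in the starting form, 1.26 Å at the top of the barrier and 1.33 Å in the final form. The angle Au4-C1-C2 runs from 75° through 105° at the top of the barrier to 127°. The angle P3-Au4-C1 is 175° at the top of the barrier and 179° in the final form. Au4-P3 runs from 2.30 Å through 2.31 Å at the top of the barrier to 2.32 Å. The remaining steps of the cycle were not calculated.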